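At the reactant end of the path there is an open chain, and the drawing is the one thing to lean on so far: `CC/[CH:1]=[CH:4]/[C:2](C)=[N+:8]=[N-:5]>>CC[C@H:1]1[CH:4]=[C:2](C)[N:8]=[N:5]1`. As drawn, from left to right, this step is a 1,5-electrocyclisation of a vinyldiazo compound to a 3H-pyrazole. Read the left side atom by atom, and trust nothing unread. C1 carries an ethyl group and is joined by a double bond to C4. C4 is joined by a single bond to C2, which carries a methyl group and a double bond to N8. N8 is the inner nitrogen, and N5 is the terminal one, bonded to N8 alone. The right side holds a five-membered ring with its two nitrogens side by side. One bond forms: C1-N5, and the ring closes through it. Around the ring the drawing moves the rest: C1-C4 drops to a single bond, C4-C2 rises to a double bond, and C2-N8 drops to a single bond. The ethyl and methyl groups keep their places on C1 and C2. On the right side C1 is a stereocentre, bearing the ethyl group and one hydrogen. The drawing stops there, and the energies have to come from the calculation.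

Unless something else is named, barriers are counted from the minimum at the reactant end of the path and given in electronic energy, in the gas phase, at B3LYP-D3(BJ)/def2-SVP. Charges are IAO charges and bond orders are Wiberg bond orders in the IAO basis. How long is C1-N5 at the start of the stretch of the path in which the bonds change, and at what energy? 1% into the stretch of the path in which the bonds change, the electronic energy at B3LYP-D3(BJ)/def2-SVP in the gas phase stands at 15.2 kcal/mol above the minimum at the reactant end of the path; C1-N5 is 2.65 Å long (bond order 0.13). The path has a single stage.

Where does the transition state lie? The transition state comes at 38% of the stretch of the path in which the bonds change. How high is that saddle point? The calculation gives a barrier that comes to 23.7 kcal/mol above the minimum at the reactant end of the path, in electronic energy at B3LYP-D3(BJ)/def2-SVP in the gas phase. A sceptic wants a second opinion, and the calculation also has a barrier that comes to 23.8 kcal/mol above the minimum at the reactant end of the path, in electronic energy at ωB97M-V/def2-TZVP//B3LYP-D3(BJ)/def2-SVP in the gas phase. How far has the bond change come at that transition state? Judged by how far the bond change has come at the transition state, 37% (under 40% early, over 60% late), the transition state is early; the per cent of the stretch says where it lies on the way, which is another measure. And C1-N5 itself: by what point of the stretch has it made half of its change? C1-N5 has made half of its change by 48% of the stretch of the path in which the bonds change.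

What of C1-N5 beyond the transition state, and what energy goes with it? 74% into the stretch of the path in which the bonds change, the electronic energy at B3LYP-D3(BJ)/def2-SVP in the gas phase stands at 13.7 kcal/mol above the minimum at the reactant end of the path; C1-N5 is 1.82 Å long (bond order 0.79). From the point at 74% of that stretch the energy has 23.1 kcal/mol yet to fall to the minimum at the product end of the path. For the whole step the calculation has a -9.4 kcal/mol reaction energy between the minima at the two ends of the path, in electronic energy at B3LYP-D3(BJ)/def2-SVP in the gas phase. B3LYP-D3(BJ)/def2-SVP puts this step's reaction energy too high: on the same geometries ωB97M-V/def2-TZVP gives -17.6 kcal/mol.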